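`COC(OC)[CH2:2][CH2:6][N+:4](C)(C)[CH2-:9]`

You have three bonds to follow here, H2-C9, H2-C2 and C6-N4, in this reaction: `COC(OC)[CH2:2][CH2:6][N+:4](C)(C)[CH2-:9]>>C[N:4](C)[CH3:9].COC(OC)[CH:2]=[CH2:6]`. As drawn, from left to right, this step is an alpha',beta elimination of a free ammonium ylide over five centres, the ylide carbon taking the beta hydrogen, giving an alkene and a tertiary amine.

What do you have on the left? One neutral molecule with two formal charges in it, `[CH2-:9][N+:4](C)(C)[CH2:6][CH2:2]C(OC)OC`. N4 carries the positive charge and four carbons: two methyl groups, the methylene carbon C6, and C9. C9 carries the negative charge and two hydrogens. Now walk along the chain the other way. C6 is bonded to C2, and C2 bears H2, one further hydrogen and a dimethoxymethyl group.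

What do you have on the right? Two neutral molecules with no formal charges. One is trimethylamine, `C[N:4](C)[CH3:9]`, in which C9 is a methyl carbon on N4, and N4 has three carbons. The other is `[CH2:6]=[CH:2]C(OC)OC`, an alkene with the dimethoxymethyl group on C2 and with C6 as its methylene end.

Which bonds are new? H2-C9 forms, and C2-C6 rises to a double bond. Which are gone? H2-C2 breaks, and C6-N4 breaks.

One set of geometries, optimised at B3LYP-D3(BJ)/def2-SVP, serves both levels; the energies are electronic, in the gas phase; by reaction energy is meant the difference between the separate, relaxed molecules of the two sides. From B3LYP/def2-SVP to B3LYP-D3(BJ)/def2-SVP this step's reaction energy goes from -46.4 kcal/mol to -38.7 kcal/mol; that is a shift of +7.7 kcal/mol. Within the class, over 34 counted steps, shifts run from +6.8 kcal/mol to +7.9 kcal/mol in eight cases of ten, with a median of +7.7 kcal/mol; this step, one of those counted, lies inside that span. On a further step of the class, the class's rule gives its reaction energy at B3LYP-D3(BJ)/def2-SVP as the one at B3LYP/def2-SVP plus 7.7 kcal/mol, give or take 0.9 kcal/mol, that span's farthest reach from its median; such a margin covers the move from one level to the other and says nothing of the error left at the second. Worked on this step, -46.4 kcal/mol plus 7.7 kcal/mol makes -38.7 kcal/mol: the value at B3LYP-D3(BJ)/def2-SVP, to the tenth.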